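`CC[N:7]=[N+:4]=[N-:3].Clc1cccc([C:9]#[CH:8])c1`

I start with the bonds to make and the bonds to break: N7-C9 and N3-C8 have to form, and nothing has to break, in `CC[N:7]=[N+:4]=[N-:3].Clc1cccc([C:9]#[CH:8])c1>>CC[n:7]1[n:4][n:3][cH:8][c:9]1-c1cccc(Cl)c1`. As drawn, from left to right, this step is a 1,3-dipolar cycloaddition of an azide to an alkyne.

I read the azide chain from its carbon end. N7 carries the ethyl group. N4 stands in the middle with the formal plus charge. N3 is the terminal nitrogen with the formal minus charge. Now the alkyne. C8 is the end carbon and carries the hydrogen. C9 carries the chlorinated benzene ring, with the chlorine meta to the alkyne.

I pair the ends: N7 goes to C9, and N3 goes to C8. Each new bond joins a nitrogen end of the azide to a carbon of the alkyne. That closes a ring of five atoms: N7, N4, N3, C8 and C9. It holds three nitrogens and two carbons. C8 keeps its hydrogen, and C9 keeps the aryl ring. So the ethyl group and the aryl ring stand on neighbouring ring atoms in the product.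

Now the bonds between those atoms. N7-N4 and N4-N3 are drawn double in the azide, and C9-C8 is drawn triple in the alkyne. In the drawn product N7-N4, N4-N3 and C9-C8 are ring bonds.

I fix my terms now: energies are given in electronic energy at B3LYP-D3(BJ)/def2-SVP in the gas phase and a barrier is counted from the complex of the two partners, unless something else is named. Also, bond orders are Wiberg bond orders in the IAO basis. I read each point by its place in the stretch, its energy, and the two distances with their bond orders.

The bonds I look at are N7-C9 and N3-C8. Once 1% of the stretch of the path in which the bonds change lies behind, the electronic energy at B3LYP-D3(BJ)/def2-SVP in the gas phase has come to 11.9 kcal/mol above the complex of the two partners; N7-C9 measures 2.49 Å (bond order 0.07), N3-C8 measures 2.48 Å (0.08).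

Where does the transition state lie? 29% of the stretch of the path in which the bonds change lies before the transition state. How high does it stand? The calculation finds a barrier of 18.9 kcal/mol at B3LYP-D3(BJ)/def2-SVP in the gas phase, in electronic energy, above the complex of the two partners. Beside it stands a barrier of 22.7 kcal/mol at ωB97M-V/def2-TZVP//B3LYP-D3(BJ)/def2-SVP in the gas phase, in electronic energy, above the complex of the two partners. How far have the bond changes come there? Judged by how far the bond changes have come at the transition state, 22% on average (under 40% early, over 60% late), the transition state is early; the per cent of the stretch says where it lies on the way, which is another measure. Along the path the bonds change in one stage.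

I go on along the path and look again at N7, C9, N3 and C8. Once 50% of the stretch of the path in which the bonds change lies behind, the electronic energy at B3LYP-D3(BJ)/def2-SVP in the gas phase has come to 11.2 kcal/mol above the complex of the two partners; N7-C9 measures 2.02 Å (bond order 0.51), N3-C8 measures 1.88 Å (0.66). The path goes on beyond the point at 50% of that stretch: the energy there is still 78.7 kcal/mol above the minimum at the product end of the path. The step has a -67.5 kcal/mol reaction energy at B3LYP-D3(BJ)/def2-SVP in the gas phase, in electronic energy, between the minima at the two ends of the path.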